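I begin with what the forecaster could see. It could see the structures and the list of changing bonds. It could see no number from the calculation. I start from the same drawing.

The step as drawn: `CC(C)[C:5]1=[CH:2][CH2:9][S:8](=O)(=O)[C@H:7]1C>>CC(C)/[C:5]([CH:2]=[CH2:9])=[CH:7]/C.O=[S:8]=O`.

I read the ring off the labels. It has five members: C5, C2, C9, S8 and C7. C5 carries the isopropyl group. C7 carries a methyl group. C9 is a plain methylene. S8 bears two oxygens. C9-S8 and C7-S8 both break, and S8 leaves with its oxygens. C9-C2 rises to a double bond. C5-C7 rises to a double bond. C2-C5 drops to a single bond.

As drawn, from left to right, this step is a cheletropic loss of sulfur dioxide from a 3-sulfolene to a diene.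

I retell the forecaster's reasoning before I touch any number. The forecaster pictured both carbon-sulfur bonds lengthening in one motion. The forecaster reasoned that the methyl group would make C7 a secondary center. That should leave C7-S8 weaker and readier to stretch than C9-S8, which would end in an unsubstituted methylene. The forecaster expected C7-S8 to be the longer of the two at the saddle point. Both bonds should lie beyond their normal length and should stop short of breaking outright.

The barrier came next in its thinking. The forecaster thought the isopropyl group and the methyl group would stabilize the growing diene. The barrier should then sit a little below that of an unsubstituted ring of this type. The forecaster assumed that such rings would need strong heating, and it inferred a single figure for the barrier from that.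

Last came the look of the saddle point. The forecaster judged that bond breaking would be partway done and the diene partly formed, so it concluded that the transition state would be central.

That is the whole forecast. Now I turn to the calculation.

The search ends on a structure with a single imaginary frequency of 299i cm-1. The path runs in one stage.

I take the methylene side now. Here I read C9-S8 measuring 1.84 Å at the reactant end of the path, and then C9-S8 measuring 2.46 Å at the transition state. The forecast of 2.30 Å for C9-S8 came out 0.16 Å too short.

I move across the ring to the methyl side. The same two points give C7-S8 measuring 1.86 Å at the reactant end of the path, and then C7-S8 measuring 2.26 Å at the transition state. The forecast of 2.45 Å for C7-S8 came out 0.19 Å too long.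

Distances are one measure. Next I want bond orders. Charges are IAO charges and bond orders are Wiberg bond orders in the IAO basis, at B3LYP-D3(BJ)/def2-SVP.

I compare the two breaking bonds directly. The bond order of C9-S8 at the transition state, 0.28, is smaller than that of C7-S8, 0.37.

I look at the carbon frame of the coming diene. There I read C9-C2 with a bond order of 1.44 at the transition state, C5-C7 with a bond order of 1.30 and C2-C5 with a bond order of 1.45.

What happens to the sulfur? I find 1.90 e on S8 at the reactant end of the path, and then 1.48 e on S8 at the transition state.

How far have the two breaking bonds come? C9-S8 has made 63% of its change in bond order. C7-S8 has made 53% of its change in bond order, and the two breaking bonds have made 58% of their change in bond order on average. The blind forecast that the transition state would be central holds: the saddle point is central.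

Now the energies. Unless something else is named, an energy here is an electronic energy at ωB97M-V/def2-TZVP on geometries from B3LYP-D3(BJ)/def2-SVP in the gas phase, and a barrier is counted from the reactant at its lowest located minimum.

I settle the whole step before the climb. For the two sides I get a 21.5 kcal/mol reaction energy in electronic energy between the separate, relaxed molecules of the two sides at ωB97M-V/def2-TZVP//B3LYP-D3(BJ)/def2-SVP in the gas phase.

Now the climb itself. Keeping the structures of the saddle point and of the minima on both sides as B3LYP-D3(BJ)/def2-SVP gave them, the barrier in electronic energy above the reactant at its lowest located minimum in the gas phase is 22.7 kcal/mol at B3LYP-D3(BJ)/def2-SVP, 32.5 kcal/mol at M06-2X/6-311+G(d,p), 30.9 kcal/mol at PBE0-D3(BJ)/def2-SVP, 38.6 kcal/mol at ωB97X-D/def2-TZVP and 38.5 kcal/mol at ωB97M-V/def2-TZVP. The blind forecast of 31.0 kcal/mol for the barrier in electronic energy above the reactant at its lowest located minimum at ωB97M-V/def2-TZVP//B3LYP-D3(BJ)/def2-SVP in the gas phase came out 7.5 kcal/mol too low.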